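`C/[C:5]([C:4](=[O:7])[O:8]O)=[CH:1]/O`

The forecaster thought first of a shift of O8 from the acyl carbon C4 to the enol carbon C1. To set the scene from the drawn structures: the reactant is `C/C(=C/O)C(=O)OO`, the product is `CC(=C=O)[C@H](O)OO`, and the labelled reaction is `C/[C:5]([C:4](=[O:7])[O:8]O)=[CH:1]/O>>C[C:5](=[C:4]=[O:7])[C@H:1](O)[O:8]O`. C1-O8 forms and C4-O8 breaks, and O8 carries its hydroxyl group along. The reacting atoms C1, C5, C4 and O8 close a ring of four atoms at the transition state. In the drawings C5-C1 drops to a single bond and C4-C5 rises to a double bond, so C4 ends up as the middle carbon of a ketene.

Now the reasoning from the structures alone. The forecaster reasoned that a migration through a ring this small is electronically unfavourable, so the barrier should be high. It thought that the peroxy oxygen could leave the acyl carbon with some ease, and that the hydroxyl group on C1 should make that carbon ready to bond to oxygen. The forecaster judged that these two points would take something off the barrier. It expected the product to lie above the reactant in energy. The forecaster argued that the swap of both bonds at one oxygen would keep the two distances to O8 close to each other. The forecaster concluded that the transition state would be central.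

On to the geometry of the saddle point. For the new bond, the optimised structure has C1-O8 at 1.92 Å at the transition state, on its way to C1-O8 at 1.42 Å at the product end of the path. About this distance: the blind forecast of 1.98 Å for C1-O8 at the transition state came out 0.06 Å too long, which counts as a hit. The bond that is given up starts as C4-O8 at 1.38 Å at the reactant end of the path, and the saddle point shows C4-O8 at 1.63 Å at the transition state. The forecast of 1.85 Å for C4-O8 came out 0.22 Å too long.

Next question for my notes: how far has each bond come in terms of bond order? A convention is needed here: bond orders are Wiberg bond orders in the IAO basis and charges are IAO charges, at B3LYP-D3(BJ)/def2-SVP. In the calculation, C1-O8 stands at 42% of its change in bond order at the transition state, and C4-O8 stands at 41% of its change in bond order. The same analysis yields a synchronicity of 1.00 at the transition state. The ring's carbon-carbon bonds appear as C5-C1 with a bond order of 1.15 at the transition state and C4-C5 with a bond order of 1.36. Where the saddle point sits along the path: the blind forecast that the transition state would be central holds: the transition state is central.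

Energies come at the end. The convention for them: unless something else is named, an energy here is an electronic energy at ωB97M-V/def2-TZVP on geometries from B3LYP-D3(BJ)/def2-SVP in the gas phase, and a barrier is counted from the minimum at the reactant end of the path. The two ends of the path are separated by a reaction energy in electronic energy between the minima at the two ends of the path at ωB97M-V/def2-TZVP//B3LYP-D3(BJ)/def2-SVP in the gas phase that comes to 25.3 kcal/mol. For the climb I note other functionals as a check: the geometry level itself has a barrier in electronic energy above the minimum at the reactant end of the path at B3LYP-D3(BJ)/def2-SVP in the gas phase that comes to 56.6 kcal/mol. A second single-point evaluation returns a barrier in electronic energy above the minimum at the reactant end of the path at M06-2X/def2-TZVP//B3LYP-D3(BJ)/def2-SVP in the gas phase that comes to 59.4 kcal/mol. The reference value for these notes is a barrier in electronic energy above the minimum at the reactant end of the path at ωB97M-V/def2-TZVP//B3LYP-D3(BJ)/def2-SVP in the gas phase that comes to 56.2 kcal/mol. As for the height, the blind forecast of 50.0 kcal/mol for the barrier in electronic energy above the minimum at the reactant end of the path at ωB97M-V/def2-TZVP//B3LYP-D3(BJ)/def2-SVP in the gas phase came out 6.2 kcal/mol too low.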